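`COC(=O)[C:5]1=[C:9](c2cc(F)cc(F)c2)[CH2:1][C:4](=[O:2])[CH2:6]1`

Start with the drawing. C4 is a ketone carbon, double-bonded to O2 and flanked by two methylene carbons, C1 and C6. C1 is bonded to C9, and C6 is bonded to C5, while C5 and C9 are joined to each other by a double bond. C9 bears a phenyl ring with a fluorine at each meta position. C5 bears a methyl ester group, attached through its carbonyl carbon. The whole step as drawn: `COC(=O)[C:5]1=[C:9](c2cc(F)cc(F)c2)[CH2:1][C:4](=[O:2])[CH2:6]1>>COC(=O)[C:5]([C:9](c1cc(F)cc(F)c1)=[CH2:1])=[CH2:6].[C-:4]#[O+:2]`. As drawn, from left to right, this step is a cheletropic loss of carbon monoxide from a cyclic ketone to a diene.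

The left side is one molecule, a cyclic ketone. Its ring has five atoms. The right side is two molecules, an open-chain diene and carbon monoxide. The four-carbon chain of the diene runs C1, C9, C5, C6, with a methylene carbon at each end. C1-C4 breaks and C6-C4 breaks, and these two bonds are all that ties C4 to the rest of the ring. C4 and O2 make up the carbon monoxide. C1-C9 rises to a double bond, and C5-C6 rises to a double bond; both are new as double bonds, between atoms already joined in the ketone. C9-C5 drops to a single bond and links the two new double bonds. C4-O2, double in the ketone, is drawn as a triple bond in carbon monoxide, with a formal negative charge on C4 and a formal positive charge on O2.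

The comparison is of electronic energies in the gas phase; the geometries come from B3LYP-D3(BJ)/def2-SVP and stay the same at both levels; each reaction energy is taken between the separate, relaxed molecules of the two sides. From B3LYP/def2-SVP to B3LYP-D3(BJ)/def2-SVP this step's reaction energy goes from 29.2 kcal/mol to 31.7 kcal/mol: the reaction energy shifts by +2.5 kcal/mol. For this class (454 counted steps), shifts run from +2.7 kcal/mol to +4.2 kcal/mol in eight cases of ten, with a median of +3.7 kcal/mol; this step, one of those counted, lies under that span. On a further step of the class, add 3.7 kcal/mol to its reaction energy at B3LYP/def2-SVP to estimate the one at B3LYP-D3(BJ)/def2-SVP, usually to within 1.0 kcal/mol, as far as that span reaches from the median; the margin is on the shift between the two levels alone, not on how accurate either level is. This step by the rule: 29.2 kcal/mol plus 3.7 kcal/mol comes to 32.9 kcal/mol; the calculation at B3LYP-D3(BJ)/def2-SVP has 31.7 kcal/mol; the difference, 1.2 kcal/mol, is outside the margin.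

How often such an estimate holds was counted on some computed cases of the class; for further cases it may hold less often.

This step's reaction energy is better taken from ωB97M-V/def2-TZVP, which on the same geometries gives +24.8 kcal/mol.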